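`CN1[CH2:9][CH:4]=[C:5](c2ccccc2F)[CH2:3]1`

The five-membered ring holds one nitrogen and four carbons, and a methyl group sits on the nitrogen. Both ring neighbours of the nitrogen, C9 and C3, are methylene carbons. C9 is bonded to C4 and C3 to C5, while C4 and C5 share the one double bond of the ring. C5 also carries the fluorophenyl group, so C3 stands next to the substituted end of the double bond and C9 next to its unsubstituted end. The step in question is `CN1[CH2:9][CH:4]=[C:5](c2ccccc2F)[CH2:3]1>>Cn1[cH:9][cH:4][c:5](-c2ccccc2F)[cH:3]1.[H][H]`. The step drawn here, read from left to right, is a loss of dihydrogen from a five-membered ring (a 1,4-elimination across the ring). One hydrogen comes from each methylene carbon: H9-C9 and C3-H3 break, and H9-H3 forms. In the ring, C9-C4 and C5-C3 rise to double bonds and C4-C5 drops to a single bond. The methyl and fluorophenyl groups stay where they are.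

How high is the saddle point of this step? Which number belongs to each kind of energy, and how does each entry compare with the one beside it? The level is ωB97M-V/def2-TZVP//B3LYP-D3(BJ)/def2-SVP in the gas phase and the energies are given in electronic energy, unless something else is named; a barrier is counted from the reactant at its lowest located minimum. The loss of dihydrogen faces a barrier in electronic energy above the reactant at its lowest located minimum at ωB97M-V/def2-TZVP//B3LYP-D3(BJ)/def2-SVP in the gas phase that comes to 47.9 kcal/mol. Zero-point vibrations enter next, and the same saddle point carries a barrier in electronic energy with zero-point energy above the reactant at its lowest located minimum at ωB97M-V/def2-TZVP//B3LYP-D3(BJ)/def2-SVP in the gas phase that comes to 43.3 kcal/mol. The next entry on the ladder is a barrier in enthalpy above the reactant at its lowest located minimum at ωB97M-V/def2-TZVP//B3LYP-D3(BJ)/def2-SVP in the gas phase that comes to 42.9 kcal/mol. Beyond it stands a barrier in free energy (harmonic, 1 atm) above the reactant at its lowest located minimum at ωB97M-V/def2-TZVP//B3LYP-D3(BJ)/def2-SVP in the gas phase that comes to 43.9 kcal/mol. The treatment of low modes after Grimme gives each vibration an entropy between that of a harmonic oscillator and that of a free rotor, nearer the rotor the softer the vibration, while zero-point energy and enthalpy stay harmonic. With this treatment the step faces a barrier in free energy (low modes after Grimme, 1 atm) above the reactant at its lowest located minimum at ωB97M-V/def2-TZVP//B3LYP-D3(BJ)/def2-SVP in the gas phase that comes to 43.8 kcal/mol. A change of standard state brings a barrier in free energy (harmonic, 1 M) above the reactant at its lowest located minimum at ωB97M-V/def2-TZVP//B3LYP-D3(BJ)/def2-SVP in the gas phase that comes to 43.9 kcal/mol. The same change with the low-mode treatment brings a barrier in free energy (low modes after Grimme, 1 M) above the reactant at its lowest located minimum at ωB97M-V/def2-TZVP//B3LYP-D3(BJ)/def2-SVP in the gas phase that comes to 43.8 kcal/mol.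

The step leads to dihydrogen and the new ring, and the calculation assigns it a 3.9 kcal/mol reaction energy in electronic energy between the minima at the two ends of the path at ωB97M-V/def2-TZVP//B3LYP-D3(BJ)/def2-SVP in the gas phase. Beside this stands a 1.9 kcal/mol reaction energy in electronic energy between the minima at the two ends of the path at B3LYP-D3(BJ)/def2-SVP in the gas phase.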